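From `C/[N:9]=[N+:4](\C)[N-:1]C(=O)C(F)(F)F.CO[C:7](C)=[CH2:8]>>CO[C@@:7]1(C)[N:9](C)[N:4](C)[N:1](C(=O)C(F)(F)F)[CH2:8]1`, the bonds to make are N9-C7 and N1-C8, while N9-N4 and C7-C8 each drops to a single bond. The step drawn here, read from left to right, is a 1,3-dipolar cycloaddition of an azimine to an alkene.

Notes on the left side. The azimine is a chain of three nitrogens, N9, N4 and N1. N9 carries a methyl group and is double-bonded to N4. N4 carries another methyl group and the formal plus charge. N1 carries the formal minus charge and is bonded to the carbonyl carbon of a trifluoroacetyl group. The alkene is the other molecule on that side: C7 bears a methoxy group and a methyl group, and C8 is a bare methylene end with two hydrogens.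

Pairing of the ends, as drawn: N9, the doubly bonded end of the chain, goes to C7, the carbon with the methoxy group. N1, the negatively charged end, goes to C8, the methylene carbon. Nothing is cut outright, and every atom stays bonded to its old neighbours.

Right side: one neutral molecule, a saturated five-membered ring running C7, N9, N4, N1, C8 and back to C7, with three nitrogens in a row and two carbons side by side. The formal charges on N4 and N1 are gone. C8 is now a ring methylene between C7 and N1. C7 now has four different groups on it, the methoxy group, the methyl group, N9 and C8, and the product is drawn with one defined configuration at that carbon.

Each reaction energy is taken between the separate, relaxed molecules of the two sides; the comparison is of electronic energies in the gas phase; one set of geometries, optimised at B3LYP-D3(BJ)/def2-SVP, serves both levels. At B3LYP/def2-SVP this step's reaction energy is -32.4 kcal/mol; at B3LYP-D3(BJ)/def2-SVP it is -43.3 kcal/mol: a shift of -10.9 kcal/mol. Over 232 counted steps of this class, shifts run from -10.9 kcal/mol to -7.8 kcal/mol in eight cases of ten, with a median of -9.4 kcal/mol; this step, one of those counted, lies at the lower end of that span. For a further step in this class, its reaction energy at B3LYP/def2-SVP less 9.4 kcal/mol stands for the one at B3LYP-D3(BJ)/def2-SVP, allowing 1.6 kcal/mol (how far that span reaches from its median); the margin is on the shift between the two levels alone, not on how accurate either level is. Applied to this step, the rule turns -32.4 kcal/mol into -41.8 kcal/mol (less 9.4 kcal/mol); the calculation at B3LYP-D3(BJ)/def2-SVP has -43.3 kcal/mol; the two values lie 1.5 kcal/mol apart, inside the margin.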